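Question: follow the shift of the ethyl group from nitrogen to oxygen in `C[CH2:5][N+:1](N)([O-:2])[C:9](C)=O` along its computed path, and say where the transition state lies and how high the barrier is.

Two bonds are at issue. C5-O2 forms, and C5-N1 breaks. In the reactant, written with labels as `C[C:9](=O)[N+:1](N)([O-:2])[CH2:5]C`, the nitrogen N1 carries four substituents: the oxide oxygen O2, the methylene carbon C5 of the ethyl group, the carbonyl carbon C9 of the acetyl group, and an amino group. N1 bears a formal positive charge and O2 a formal negative one. In the product `C[C:9](=O)[N:1](N)[O:2][CH2:5]C` the ethyl group stands on O2, both formal charges are gone, and N1 keeps O2, C9 and the amino group. O2 and N1 are bonded to each other throughout, so C5 moves from one atom to its direct neighbour. The whole change is `C[C:9](=O)[N+:1](N)([O-:2])[CH2:5]C>>C[C:9](=O)[N:1](N)[O:2][CH2:5]C`.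

Three things are open. Where on the path does the transition state lie? Which of the two bonds at C5 has come further there? How high is the barrier?

Two conventions are needed for the answer. For the bonds, bond orders are Wiberg bond orders in the IAO basis and charges are IAO charges. For the heights, energies are given in electronic energy at B3LYP-D3(BJ)/def2-SVP in the gas phase, unless something else is named, and a barrier is counted from the minimum at the reactant end of the path.

The path is now followed from the reactant end. The place to watch is the triangle of C5, N1 and O2, with its two distances from C5 and their bond orders. On the reactant side of the summit, at 24% of the stretch of the path in which the bonds change the electronic energy at B3LYP-D3(BJ)/def2-SVP in the gas phase is 51.1 kcal/mol above the minimum at the reactant end of the path, with C5-O2 at 1.98 Å (bond order 0.23), C5-N1 at 1.84 Å (0.54).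

Next comes the summit itself. In the calculation, the transition state lies at 31% of the stretch of the path in which the bonds change, and judged by how far the bond changes have come, the transition state is central. As for the two bonds at C5, at the transition state, C5-O2 is less advanced than C5-N1. Each bond also has a midpoint of its own on the path: C5-N1 reaches half of its change at 30% of the stretch of the path in which the bonds change, and C5-O2 reaches half of its change at 44% of that stretch. On the course of the change as a whole, along the path the bonds change in one stage.

Beyond the summit the same triangle is read again, now with attention to what remains between C5 and N1 and to what has been built between C5 and O2. On the product side, at 54% of the stretch of the path in which the bonds change the electronic energy at B3LYP-D3(BJ)/def2-SVP in the gas phase is 44.8 kcal/mol above the minimum at the reactant end of the path, with C5-O2 at 1.88 Å (bond order 0.62), C5-N1 at 1.98 Å (0.16).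

The last question concerns the height of the summit. The path's own top corresponds to a barrier of 52.0 kcal/mol in electronic energy above the minimum at the reactant end of the path at B3LYP-D3(BJ)/def2-SVP in the gas phase. A second energy evaluation on the same geometries yields a barrier of 53.0 kcal/mol in electronic energy above the minimum at the reactant end of the path at ωB97M-V/def2-TZVP//B3LYP-D3(BJ)/def2-SVP in the gas phase.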